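What can be known before any energy is named? Only the drawing, so start there: `C[C:2]#[N+:6][C-:9](c1cccc(C#N)c1)[CH:7]=[CH2:3]>>C[C:2]1=[N:6][C:9](c2cccc(C#N)c2)=[CH:7][CH2:3]1`. C2 carries a methyl group and is triply bonded to N6, which bears the formal positive charge. C9 bears the formal negative charge and carries a phenyl ring with a cyano group on it. Next to C9 stands C7, which has one hydrogen and a double bond to the methylene end C3. The one new bond is C2-C3. C9-C7 rises to a double bond, C2-N6 drops to a double bond, and C7-C3 drops to a single bond. The product holds a five-membered ring.

As drawn, from left to right, this step is a 1,5-electrocyclisation of a C-vinyl nitrile ylide.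

The drawing gives no height for the saddle point. How high is it? Does that height stay put when the kind of energy changes? And from which minimum is it counted? Energies are given in electronic energy at ωB97M-V/def2-TZVP//B3LYP-D3(BJ)/def2-SVP in the gas phase, unless something else is named, and a barrier is counted from the reactant at its lowest located minimum. On this footing the step faces a barrier in electronic energy above the reactant at its lowest located minimum at ωB97M-V/def2-TZVP//B3LYP-D3(BJ)/def2-SVP in the gas phase that comes to 8.8 kcal/mol.

What has to be known next is what the vibrating nuclei contribute. Zero-point energy is the vibrational energy that a molecule keeps even in its lowest state. Including it, the calculation arrives at a barrier in electronic energy with zero-point energy above the reactant at its lowest located minimum at ωB97M-V/def2-TZVP//B3LYP-D3(BJ)/def2-SVP in the gas phase that comes to 8.3 kcal/mol. Seen as a shift, going from electronic energy to electronic energy with zero-point energy at B3LYP-D3(BJ)/def2-SVP in the gas phase moves the barrier, counted from the reactant at its lowest located minimum, by 0.5 kcal/mol, which counts as about the same.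

What about the thermal terms? The next kind of energy brings a barrier in enthalpy above the reactant at its lowest located minimum at ωB97M-V/def2-TZVP//B3LYP-D3(BJ)/def2-SVP in the gas phase that comes to 7.6 kcal/mol. As a shift, going from electronic energy to enthalpy at B3LYP-D3(BJ)/def2-SVP in the gas phase lowers the barrier, counted from the reactant at its lowest located minimum, by 1.2 kcal/mol. The step then has a barrier in free energy (harmonic, 1 atm) above the reactant at its lowest located minimum at ωB97M-V/def2-TZVP//B3LYP-D3(BJ)/def2-SVP in the gas phase that comes to 9.7 kcal/mol. Are the low modes a choice of their own? Treating them differently yields a barrier in free energy (low modes after Grimme, 1 atm) above the reactant at its lowest located minimum at ωB97M-V/def2-TZVP//B3LYP-D3(BJ)/def2-SVP in the gas phase that comes to 9.2 kcal/mol. Does the standard state count for anything? The harmonic treatment on the other standard state yields a barrier in free energy (harmonic, 1 M) above the reactant at its lowest located minimum at ωB97M-V/def2-TZVP//B3LYP-D3(BJ)/def2-SVP in the gas phase that comes to 9.7 kcal/mol. The remaining combination comes to a barrier in free energy (low modes after Grimme, 1 M) above the reactant at its lowest located minimum at ωB97M-V/def2-TZVP//B3LYP-D3(BJ)/def2-SVP in the gas phase that comes to 9.2 kcal/mol.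

One check remains: the zero of the count. Every value so far starts from the reactant at its lowest located minimum. The minimum at the reactant end of the path is a starting point of its own, and from there the step has a barrier in electronic energy above the minimum at the reactant end of the path at ωB97M-V/def2-TZVP//B3LYP-D3(BJ)/def2-SVP in the gas phase that comes to 8.8 kcal/mol.

Where does the step lead? The step shows a reaction energy of -52.4 kcal/mol in electronic energy between the minima at the two ends of the path at ωB97M-V/def2-TZVP//B3LYP-D3(BJ)/def2-SVP in the gas phase. The path also shows a reaction energy of -43.0 kcal/mol in electronic energy between the minima at the two ends of the path at B3LYP-D3(BJ)/def2-SVP in the gas phase.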